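One atom separates `C[C@H:2]1[CH:4]=[C:1](F)[CH2:8][S:7]1(=O)=O` from `C[C@H:2]1[CH:4]=[C:1](Cl)[CH2:8][S:7]1(=O)=O`: the halogen on C1, fluoro in one member and chloro in the other. Each drawn molecule is a five-membered ring with sulfur as one of its ring atoms.

Before judging that change, a careful reader has to know where it stands relative to the reacting atoms. The fluoro member runs as `C[C@H:2]1[CH:4]=[C:1](F)[CH2:8][S:7]1(=O)=O>>C/[CH:2]=[CH:4]\[C:1](F)=[CH2:8].O=[S:7]=O`, and the chloro member as `C[C@H:2]1[CH:4]=[C:1](Cl)[CH2:8][S:7]1(=O)=O>>C/[CH:2]=[CH:4]\[C:1](Cl)=[CH2:8].O=[S:7]=O`. Two bonds break: C2-S7 breaks and C8-S7 breaks, and S7 leaves as sulfur dioxide. In the carbon chain that remains, C2-C4 rises to a double bond, C1-C8 rises to a double bond, and C4-C1 drops to a single bond.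

C1 is bonded to S7 in neither structure, and it neither gains nor loses a neighbour. The halogen therefore sits on an atom whose two ring bonds to carbon change in order. That atom is next to C8, which loses its bond to S7. C2, the other carbon bonded to S7, lies two bonds from C1 by way of C4.

What has to be known, then? Does the exchange of halogen touch the barrier at all, and by how much? What happens at each of the two breaking bonds? Where does each reaction end?

Start with the barrier, and with a convention: unless something else is named, an energy here is an electronic energy at ωB97M-V/def2-TZVP on geometries from B3LYP-D3(BJ)/def2-SVP in the gas phase, and a barrier is counted from the reactant at its lowest located minimum. In the calculation, going from the fluoro member to the chloro member raises the barrier in electronic energy above the reactant at its lowest located minimum at ωB97M-V/def2-TZVP//B3LYP-D3(BJ)/def2-SVP in the gas phase by 1.7 kcal/mol, from 36.2 kcal/mol to 37.9 kcal/mol.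

A barrier height leaves open what the atoms are doing at the saddle point, so each member's transition state has to be inspected. Where on the path does it stand? For this pair, the transition state is central in both members.

The bond beside the halogen's carbon comes up for questioning now: how far has C8-S7 travelled in each member, and then C2-S7, on the other side of the ring? How evenly do the two move? These questions need a measure: bond orders are Wiberg bond orders in the IAO basis, at B3LYP-D3(BJ)/def2-SVP. By that measure, the two members are about the same in the mean share of their change in bond order that the two breaking bonds have made, the share of its change in bond order that C2-S7 has made, the share of its change in bond order that C8-S7 has made and the synchronicity, all at the transition state.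

One end of the path remains to be inspected: the open diene, `C=C(F)/C=C\C` or `C=C(Cl)/C=C\C`, beside sulfur dioxide. How much energy separates these from the ring? For the two sides of the step, the reaction energy in electronic energy between the separate, relaxed molecules of the two sides at ωB97M-V/def2-TZVP//B3LYP-D3(BJ)/def2-SVP in the gas phase for the fluoro member, 15.7 kcal/mol, is lower than that for the chloro member, 19.8 kcal/mol.

One check remains, on the method behind the geometries themselves: what barriers does it give on its own? The barrier in electronic energy above the reactant at its lowest located minimum at B3LYP-D3(BJ)/def2-SVP in the gas phase for the chloro member, 23.1 kcal/mol, is higher than that for the fluoro member, 21.6 kcal/mol.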